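Groups at the reacting atoms, read off the drawing: the alkyne `FC(F)(F)c1ccc([C:6]#[CH:2])cc1` has a hydrogen on C2 and a benzene ring on C6, and that ring carries a trifluoromethyl group para to C6. The other molecule, `[N-:7]=[N+:3]=[O:5]`, has no substituent at all: it is a chain of three atoms, N7, N3, O5, with N7 and O5 at the ends, a negative formal charge on N7 and a positive one on N3. Drawn product: `FC(F)(F)c1ccc(-[c:6]2[n:7][n:3][o:5][cH:2]2)cc1`. The step drawn here, read from left to right, is a 1,3-dipolar cycloaddition of nitrous oxide to an alkyne. Two bonds form, O5-C2 and N7-C6, each joining an end of the chain to an end of the alkyne. C2, the carbon with the hydrogen, takes the oxygen; C6, the carbon with the benzene ring, takes the nitrogen N7. The new ring of the product runs C6, N7, N3, O5, C2 and back to C6, with five atoms in it. At the saddle point the reacting atoms form a ring of five atoms. C2-C6 is drawn as a triple bond in the alkyne and as a ring bond in the product. O5-N3 and N3-N7 are both drawn double in the chain and as ring bonds in the product. The product is drawn with no formal charges. Its benzene ring is joined to the new ring through C6, and N3 bears no substituent, bonded to N7 and O5 alone. Every barrier here is an electronic energy at B3LYP-D3(BJ)/def2-SVP; as its zero a barrier has the separated molecules; every structure stays as optimised in the gas phase; a solvent model changes the energy alone. This step has a barrier of 26.5 kcal/mol in a conductor-like polarizable continuum model of acetonitrile and one of 25.3 kcal/mol in the SMD (solvation model based on density) continuum model of acetonitrile, a shift of -1.2 kcal/mol with the change of model. Taking the 119 counted steps of the class together, the median shift of the barrier is -1.1 kcal/mol; eight of ten lie between -1.3 kcal/mol and -0.7 kcal/mol; this step, itself counted, lies within that span. With a further step of the class in view, take 1.1 kcal/mol off its barrier in the conductor-like model of acetonitrile to estimate the one in the SMD model of acetonitrile, in most cases within 0.4 kcal/mol, the farthest that the span runs from its median; the margin is on the shift alone, not on how true either model is. On the present step 26.5 kcal/mol less 1.1 kcal/mol comes out at 25.4 kcal/mol; the barrier computed in the SMD model of acetonitrile is 25.3 kcal/mol, and that leaves 0.1 kcal/mol, inside the margin; with nothing taken off the gap would be 1.2 kcal/mol.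

How often such an estimate holds was counted on some computed cases of the class; for further cases it may hold less often.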